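`O=[C:1]1[CH:2]=[C:4](C(F)(F)F)[C@H:3]1C(F)F`

The bonds to be made and broken, C1-C3, C1-C2, C4-C3 and C2-C4, are those between the labelled atoms of `O=[C:1]1[CH:2]=[C:4](C(F)(F)F)[C@H:3]1C(F)F>>O=[C:1]=[CH:2]/[C:4](C(F)(F)F)=[CH:3]/C(F)F`. As drawn, from left to right, this step is an electrocyclic ring opening of a cyclobutenone to a vinylketene.

The reactant is a cyclobutenone, a four-membered carbon ring that carries a ketone carbonyl and one ring double bond. Read round the ring as drawn, the carbonyl carbon C1 is joined to C2, C2 is doubly bonded to C4, C4 is joined to C3, and C3 is joined back to C1. The product has no ring. It is an open chain of the same four carbons, with C1 and C3 at its two ends and the oxygen still on C1.

C1-C3 breaks, and it is the one bond of the step that is lost outright. No new connection between atoms appears, and every other change lies along the chain that already exists. C1-C2 rises to a double bond, which gives the cumulated unit of the ketene, with C1 doubly bonded to both its neighbours. C4-C3 rises to a double bond, which makes C3 an alkene carbon. C2-C4 drops to a single bond, and the chain now runs from the ketene unit through that link to the alkene.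

The groups on these atoms stay where they are drawn. C4 bears a trifluoromethyl group and no hydrogen, in both structures. C3 bears a difluoromethyl group and one hydrogen, and it is drawn as a stereocentre in the reactant and as an alkene carbon in the product. C2 bears one hydrogen and no other group. C1 bears the oxygen and nothing else. The two fluorinated groups therefore stand on neighbouring ring atoms of the reactant, C4 and C3, and in the product they stand on the two carbons of the double bond C4-C3. Of the two atoms of the breaking bond C1-C3, C1 is the carbonyl carbon, whereas C3 carries the difluoromethyl group.

Energies are electronic, at B3LYP-D3(BJ)/def2-SVP in the gas phase, counted from the minimum at the reactant end of the path; how far a bond has come means the share made of its change in Wiberg bond order between the path's two ends. 25.3 kcal/mol up to the saddle point, -3.2 kcal/mol from end to end of the path. At the saddle point C1-C3 measures 2.13 Å (bond order 0.41). The 632 steps of its class, computed alike, have a median of 59% for how far the breaking bond has come at the saddle point, and eight of ten lie between 56% and 63%; here it is 58%: this step lies inside that span. Of these steps the half with a reaction energy of -1.5 kcal/mol or under has its saddle points at a median of 58%, the other half at 60%: in this class the bonds have come less far at the saddle points of the steps with the lower reaction energies; this step is of the half with the lower reaction energies. Its class beside two others computed alike, in the order of their median reaction energies; each gives that median and the median of how far the bonds have come at the saddle points: a 1,3-dipolar cycloaddition of a diazo compound to an alkyne, 233 steps: -44.0 kcal/mol, 27%; a retro-Diels-Alder loss of an alkene from a bicyclooctadiene to an arene, 43 steps: -10.3 kcal/mol, 50%; this step's class, 632 steps: -1.5 kcal/mol, 59%. A next step of this step's class has 4 points to allow for around the class's median: eight of ten or more of its steps keep within that; less far the lower that next step's reaction energy.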